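`[CH3:1][OH:5].C1COC([CH:7]=[O:8])O1>>[CH2:1]=[O:5].C1COC([CH2:7][OH:8])O1`

`[CH3:1][OH:5].CCC[CH:7]=[O:8]>>[CH2:1]=[O:5].CCC[CH2:7][OH:8]`

Each of the two reactions drawn here, read from left to right, is an uncatalysed transfer of two hydrogens from an alcohol to a carbonyl group.

Both reactions start from methanol, whose carbon C1 carries H1 and whose oxygen O5 carries H5, and from an aldehyde with carbonyl carbon C7 and carbonyl oxygen O8. The same bonds change in both: H1-C7 and H5-O8 form, and H1-C1 and O5-H5 break. C1-O5 rises to a double bond, which makes formaldehyde of the methanol, and C7-O8 drops to a single bond. Each aldehyde becomes a primary alcohol. The one group that is changed sits directly on C7, an atom that gains a bond to the former H1. In the 1,3-dioxolan-2-yl member it is a five-membered ring of three carbons and two oxygens, joined to C7 through the ring carbon between the two oxygens, and the ring stays intact in the product. In the propyl member it is an unbranched chain of three carbons, joined to C7 through its end carbon: the aldehyde is butanal and the product butanol.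

Which barrier is the lower is said only for gaps over 1.0 kcal/mol; no structure is optimised anew for the other kind of energy: geometries and harmonic frequencies are those of B3LYP-D3(BJ)/def2-SVP; either member's barrier starts from the separated molecules; all barriers here come from one level, B3LYP-D3(BJ)/def2-SVP, in the gas phase; a zero-point-corrected energy holds the electronic energy and the zero-point energy of the harmonic vibrations. The 1,3-dioxolan-2-yl member comes to a barrier of 19.2 kcal/mol in electronic energy, the propyl member to one of 23.1 kcal/mol; the 1,3-dioxolan-2-yl member's is the lower by 3.9 kcal/mol. The barriers in the zero-point-corrected energy are 16.9 kcal/mol for the 1,3-dioxolan-2-yl member and 20.9 kcal/mol for the propyl member: the 1,3-dioxolan-2-yl member has the lower barrier, by 4.0 kcal/mol. The 1,3-dioxolan-2-yl member's barrier moves by -2.3 kcal/mol from electronic energy to the zero-point-corrected energy, the propyl member's by -2.2 kcal/mol; the gap, the propyl member's barrier less the 1,3-dioxolan-2-yl member's, goes from +3.9 kcal/mol to +4.0 kcal/mol: a move of 0.1 kcal/mol. With 250 pairs of 226 reactions of this class counted, the same change of the kind of energy moves a barrier by 2.5 kcal/mol in the median and a pair's gap by 0.2 kcal/mol, sizes without sign; eight of ten gaps move by 0.3 kcal/mol or less; 136 of the pairs have a gap that is called in electronic energy: in the zero-point-corrected energy the order is kept in 118 of these, turned round in none and too close to call in 18; the count takes in this pair too. As for a further pair of this class, what the gap is in electronic energy serves as the estimate in the zero-point-corrected energy, and eight of ten stay within 0.3 kcal/mol of that; the barriers themselves move at least twice as far: 2.5 kcal/mol in the median against 0.2 kcal/mol; these numbers are on the change of the kind of energy alone, not on how true the harmonic treatment is. The gap of this pair moves by 0.1 kcal/mol, which lies within the 0.3 kcal/mol that covers eight cases of ten; the 1,3-dioxolan-2-yl member has the lower barrier in electronic energy and in the zero-point-corrected energy alike: the order holds.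

How often such an estimate holds was counted on some computed cases of the class; for further cases it may hold less often.

Outside that comparison, on the same geometries, the more reliable ωB97M-V/def2-TZVP gives electronic barriers of 28.2 kcal/mol for the 1,3-dioxolan-2-yl member and 31.4 kcal/mol for the propyl member.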